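`[N-:7]=[N+:1]=[O:6].Fc1cc(F)cc(C[C:5]#[CH:3])c1`

Two bonds to make, O6-C3 and N7-C5, and the reaction as drawn is `[N-:7]=[N+:1]=[O:6].Fc1cc(F)cc(C[C:5]#[CH:3])c1>>Fc1cc(F)cc(C[c:5]2[n:7][n:1][o:6][cH:3]2)c1`. Note to self on the atoms: N1 is the central nitrogen of `[N-:7]=[N+:1]=[O:6]`, with the formal plus charge, N7 is its end nitrogen, with the formal minus charge, and O6 is its oxygen. In `[CH:3]#[C:5]Cc1cc(F)cc(F)c1` the triple bond C3-C5 stands at the end of the chain: C3 carries the hydrogen, and C5 carries the methylene that links to the difluorophenyl ring. No bond is drawn as breaking outright. Walking round the ring of the product, `Fc1cc(F)cc(C[c:5]2[cH:3][o:6][n:1][n:7]2)c1`, gives C5, N7, N1, O6, C3 and back to C5, five atoms. The methylene and the difluorophenyl ring are drawn alike on both sides.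

As drawn, from left to right, this step is a 1,3-dipolar cycloaddition of nitrous oxide to an alkyne.

The saddle point and the minima on both sides were optimised at B3LYP-D3(BJ)/def2-SVP, and at that saddle point the reacting atoms form a ring of five atoms. The five other levels are single points on those geometries. Open for me: how high is this saddle point at each level? What does each level give for the reaction energy? And how far does each barrier stand from the one at the geometry's own level?

Energies are given in electronic energy at B3LYP-D3(BJ)/def2-SVP in the gas phase, unless something else is named, and a barrier is counted from the separated molecules. The calculation starts me off with a 23.8 kcal/mol barrier above the separated molecules, in electronic energy at B3LYP-D3(BJ)/def2-SVP in the gas phase. One single point gives a 27.8 kcal/mol barrier above the separated molecules, in electronic energy at B3LYP/def2-SVP//B3LYP-D3(BJ)/def2-SVP in the gas phase. A second one comes out with a 25.7 kcal/mol barrier above the separated molecules, in electronic energy at B3LYP/6-31G(d)//B3LYP-D3(BJ)/def2-SVP in the gas phase. The third has a 26.8 kcal/mol barrier above the separated molecules, in electronic energy at B3LYP-D3(BJ)/def2-TZVP//B3LYP-D3(BJ)/def2-SVP in the gas phase. Changing to another family of levels, the fourth single point has a 28.4 kcal/mol barrier above the separated molecules, in electronic energy at ωB97X-D/def2-SVP//B3LYP-D3(BJ)/def2-SVP in the gas phase. The fifth has a 29.1 kcal/mol barrier above the separated molecules, in electronic energy at ωB97M-V/def2-TZVP//B3LYP-D3(BJ)/def2-SVP in the gas phase.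

Now the other end of the path, with the ring of the product closed. Here the optimised minima give a -44.7 kcal/mol reaction energy between the separate, relaxed molecules of the two sides, in electronic energy at B3LYP-D3(BJ)/def2-SVP in the gas phase. Taking the single points in the same order, the first has a -40.4 kcal/mol reaction energy between the separate, relaxed molecules of the two sides, in electronic energy at B3LYP/def2-SVP//B3LYP-D3(BJ)/def2-SVP in the gas phase. The second has a -45.1 kcal/mol reaction energy between the separate, relaxed molecules of the two sides, in electronic energy at B3LYP/6-31G(d)//B3LYP-D3(BJ)/def2-SVP in the gas phase. The third comes to a -39.3 kcal/mol reaction energy between the separate, relaxed molecules of the two sides, in electronic energy at B3LYP-D3(BJ)/def2-TZVP//B3LYP-D3(BJ)/def2-SVP in the gas phase. The fourth comes to a -48.3 kcal/mol reaction energy between the separate, relaxed molecules of the two sides, in electronic energy at ωB97X-D/def2-SVP//B3LYP-D3(BJ)/def2-SVP in the gas phase. The fifth comes to a -45.3 kcal/mol reaction energy between the separate, relaxed molecules of the two sides, in electronic energy at ωB97M-V/def2-TZVP//B3LYP-D3(BJ)/def2-SVP in the gas phase.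

Back to the saddle point, for the last question: the distance of each barrier from the geometry's own level, one single point at a time. With B3LYP-D3(BJ)/def2-SVP as the reference, B3LYP/def2-SVP//B3LYP-D3(BJ)/def2-SVP gives a barrier, counted from the separated molecules, that is 4.0 kcal/mol higher, in electronic energy in the gas phase. For the second, with B3LYP-D3(BJ)/def2-SVP as the reference, B3LYP/6-31G(d)//B3LYP-D3(BJ)/def2-SVP gives a barrier, counted from the separated molecules, that is 1.9 kcal/mol higher, in electronic energy in the gas phase. For the third, with B3LYP-D3(BJ)/def2-SVP as the reference, B3LYP-D3(BJ)/def2-TZVP//B3LYP-D3(BJ)/def2-SVP gives a barrier, counted from the separated molecules, that is 3.0 kcal/mol higher, in electronic energy in the gas phase. For the fourth, with B3LYP-D3(BJ)/def2-SVP as the reference, ωB97X-D/def2-SVP//B3LYP-D3(BJ)/def2-SVP gives a barrier, counted from the separated molecules, that is 4.6 kcal/mol higher, in electronic energy in the gas phase. For the fifth, with B3LYP-D3(BJ)/def2-SVP as the reference, ωB97M-V/def2-TZVP//B3LYP-D3(BJ)/def2-SVP gives a barrier, counted from the separated molecules, that is 5.3 kcal/mol higher, in electronic energy in the gas phase.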